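Which bonds change in the step `CC(N)(N)[CH3:4].N[CH:7]=[O:9]>>CC(N)(N)[CH2:4][CH:7](N)[OH:9]`, and what does the calculation give for its barrier? One molecule, `CC([CH3:4])(N)N`, has a central carbon that bears two amino groups and two methyl groups. C4 is the carbon of one of these methyl groups: its neighbours are the central carbon and three hydrogens, of which H4 is one, and it bears no heteroatom of its own. The amino groups stand one carbon away from C4. The other molecule, `N[CH:7]=[O:9]`, is formamide: C7 is its carbonyl carbon, double-bonded to O9, and it also bears one amino group and one hydrogen. O9 has no hydrogen as drawn. A carbon-carbon bond forms, a hydrogen-oxygen bond forms, a carbon-hydrogen bond breaks and a carbon-oxygen double bond becomes a single bond: this pattern the step shares with the other members of its class, steps that start from two molecules, all from a public data set, all recomputed at one level. For the class it counts which bonds change and which of them share an atom, nothing else in the molecules; no member has more than 10 non-hydrogen atoms. In this step, C4-H4 breaks and H4 ends up on the carbonyl oxygen, in the new O9-H4 bond. The new bond C7-C4 joins the two molecules, and C7-O9 drops to a single bond. At the saddle point, C4, H4, O9 and C7 form a ring of four atoms. The product `CC(N)(N)[CH2:4][CH:7](N)[OH:9]` is one molecule: C7 now bears a hydroxyl group, an amino group, a hydrogen and C4, and C4 is now a methylene group between C7 and the carbon with the two amino groups. B3LYP-D3(BJ)/def2-SVP for energies, geometries and harmonic frequencies alike, ideal gases at 298.15 K and 1 atm each; in this class two molecules meet at the saddle point, and barriers count from the separated molecules. A free energy of activation holds more than the electronic barrier: the changes in zero-point energy and thermal enthalpy, and the entropy change times minus the temperature. This step's barrier goes from 70.1 kcal/mol in electronic energy to 80.5 kcal/mol in free energy: by +10.4 kcal/mol. The entropy term alone comes to +12.2 kcal/mol: at the saddle point two molecules move as one unit, and free motion has turned into vibration. Four in five of 86 counted steps of the class show a correction from +7.4 kcal/mol to +10.7 kcal/mol, median +9.3 kcal/mol; this step's correction lies inside that range. To estimate a further step of this class, add 9.3 kcal/mol to its electronic barrier and expect to be within 1.9 kcal/mol, as for at least four in five counted steps. The rule's answer for this step is 79.4 kcal/mol, the calculated barrier 80.5 kcal/mol; they part by 1.1 kcal/mol: inside the margin.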